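Bonds to account for in `C[C:6]1(C)[S:8][CH:7]=[CH:1][CH:4]=[C:9]1c1cccc([N+](=O)[O-])c1>>C[C:6](C)=[C:9](c1cccc([N+](=O)[O-])c1)/[CH:4]=[CH:1]\[CH:7]=[S:8]`: S8-C6 breaks, and no bond forms between atoms that were apart. Along the rest of the ring, each double bond moves one position as drawn: C6-C9 rises to a double bond, C9-C4 drops to a single bond, C4-C1 rises to a double bond, C1-C7 drops to a single bond, and S8-C7 rises to a double bond.

Now the starting molecule, for later reference. It is a six-membered ring of one sulfur and five carbons, with two carbon-carbon double bonds separated by one single bond. The sulfur is a thioether link between C6 and C7. C6 is the saturated ring carbon and carries two methyl groups. Its neighbour C9 is an alkene carbon carrying a phenyl ring, and that phenyl ring has a nitro group meta to the point of attachment. C7, C1 and C4 each carry one hydrogen.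

What is new in the product: an open chain with a carbon-sulfur double bond at its C7 end, a tetrasubstituted alkene at C6, and a cis double bond in the middle of the chain.

A card (the numbers of one class's reactions, counted together) of this reaction's class rests on 37 reactions that we have computed ourselves; each is, as drawn, a six-electron ring opening of a 2H-thiopyran, in which the bond from sulfur to the saturated ring carbon breaks, to an open-chain thiocarbonyl compound with a cis middle double bond; all of them start from 2,2-dimethyl-2H-thiopyran, a 2,2-dimethyl-2H-thiopyran with one further group at position 3, 4, 5 or 6, or a 2H-thiopyran whose only group stands at position 6. Measured from the minimum at the reactant end of the path, every barrier here is an electronic energy at ωB97M-V/def2-TZVP//B3LYP-D3(BJ)/def2-SVP in the gas phase. 31.6 kcal/mol is the card's median barrier, and 30.2 kcal/mol to 32.4 kcal/mol holds eight of ten of its barriers. For a member left out, the estimate by the others' median lies 1.2 kcal/mol from its calculated barrier on the mean; it comes within two kcal/mol for 89% of the members. For this reaction, left out of the count, the card says 31.6 kcal/mol. This reaction's own calculation finds a barrier of 30.6 kcal/mol. This barrier lies inside the span in which eight of ten of the card's barriers lie. By 1.0 kcal/mol the estimate is too high: a miss about as large as the card's mean error, 1.2 kcal/mol. At the saddle point, S8-C6: between 2.61 Å and 2.70 Å in eight of ten of the card's reactions, 2.65 Å by the card's estimate, 2.65 Å in the calculation.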